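Two new bonds have to be made in `CC(C)[N:5]=[N+:7]=[N-:3].COC[C:2]#[CH:6]>>COC[c:2]1[n:3][n:7][n:5](C(C)C)[cH:6]1`: N5-C6 and N3-C2. N5 carries the isopropyl group, C2 carries the methoxymethyl group, and C6 is the alkyne carbon that bears the hydrogen. N3 and N5 are the two ends of the azide chain, with N7 between them. N5-N7, N7-N3 and C6-C2 stay in the product as ring bonds, and no bond is severed. The product holds C2, N3, N7, N5 and C6 in a five-membered ring. As drawn, from left to right, this step is a 1,3-dipolar cycloaddition of an azide to an alkyne.

What has to be known is the height of the saddle point between the two sides. At that saddle point the reacting atoms form a ring of five atoms. Its structure and the minima on both sides were optimised at B3LYP-D3(BJ)/def2-SVP in gas phase, and every other level here is a single point on those geometries. How much does the barrier depend on the basis set? How much does it depend on the choice of functional? And what becomes of the reaction energy?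

The setting, unless another is named: electronic energy, B3LYP-D3(BJ)/def2-SVP, the gas phase, with a barrier measured from the separated molecules. The geometry's own level yields a 12.5 kcal/mol barrier in electronic energy above the separated molecules at B3LYP-D3(BJ)/def2-SVP in the gas phase. The first basis set to test brings an 11.5 kcal/mol barrier in electronic energy above the separated molecules at B3LYP-D3(BJ)/6-31G(d)//B3LYP-D3(BJ)/def2-SVP in the gas phase. The next basis set brings a 16.4 kcal/mol barrier in electronic energy above the separated molecules at B3LYP-D3(BJ)/def2-TZVP//B3LYP-D3(BJ)/def2-SVP in the gas phase. What of a change of functional? The calculation gives a 20.7 kcal/mol barrier in electronic energy above the separated molecules at M06-2X/def2-TZVP//B3LYP-D3(BJ)/def2-SVP in the gas phase. The last functional in the series brings an 18.2 kcal/mol barrier in electronic energy above the separated molecules at ωB97M-V/def2-TZVP//B3LYP-D3(BJ)/def2-SVP in the gas phase.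

Now the two ends of the path, in the same order of levels. The geometry's own level yields a reaction energy of -76.5 kcal/mol in electronic energy between the separate, relaxed molecules of the two sides at B3LYP-D3(BJ)/def2-SVP in the gas phase. The first basis set brings a reaction energy of -77.5 kcal/mol in electronic energy between the separate, relaxed molecules of the two sides at B3LYP-D3(BJ)/6-31G(d)//B3LYP-D3(BJ)/def2-SVP in the gas phase. The next basis set brings a reaction energy of -68.1 kcal/mol in electronic energy between the separate, relaxed molecules of the two sides at B3LYP-D3(BJ)/def2-TZVP//B3LYP-D3(BJ)/def2-SVP in the gas phase. The change of functional brings a reaction energy of -72.9 kcal/mol in electronic energy between the separate, relaxed molecules of the two sides at M06-2X/def2-TZVP//B3LYP-D3(BJ)/def2-SVP in the gas phase. The last functional in the series brings a reaction energy of -76.3 kcal/mol in electronic energy between the separate, relaxed molecules of the two sides at ωB97M-V/def2-TZVP//B3LYP-D3(BJ)/def2-SVP in the gas phase.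

How far does each single point stand from the geometry's own level? For the first basis set, set against B3LYP-D3(BJ)/def2-SVP, B3LYP-D3(BJ)/6-31G(d)//B3LYP-D3(BJ)/def2-SVP moves the barrier, counted from the separated molecules, by 1.0 kcal/mol: the two values count as about the same; both barriers are in electronic energy in the gas phase. For the next basis set, set against B3LYP-D3(BJ)/def2-SVP, B3LYP-D3(BJ)/def2-TZVP//B3LYP-D3(BJ)/def2-SVP raises the barrier, counted from the separated molecules, by 3.9 kcal/mol; both barriers are in electronic energy in the gas phase. For the change of functional, set against B3LYP-D3(BJ)/def2-SVP, M06-2X/def2-TZVP//B3LYP-D3(BJ)/def2-SVP raises the barrier, counted from the separated molecules, by 8.2 kcal/mol; both barriers are in electronic energy in the gas phase. For the last functional in the series, set against B3LYP-D3(BJ)/def2-SVP, ωB97M-V/def2-TZVP//B3LYP-D3(BJ)/def2-SVP raises the barrier, counted from the separated molecules, by 5.7 kcal/mol; both barriers are in electronic energy in the gas phase.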